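`[H]/N=[C:5](/N)[O:4]/[C:6](=N\[H])[NH2:8]`

Four atoms make up the ring at the transition state: C5, O4, C6 and N8. All the bond changes take place among them. I write the reaction out: `[H]/N=[C:5](/N)[O:4]/[C:6](=N\[H])[NH2:8]>>N=[C:6]=[O:4].N=[C:5](N)[NH2:8]`.

I read the left side. O4 bridges C5 and C6. C5 carries an imine nitrogen and an amino nitrogen. C6 carries an imine nitrogen and the amino nitrogen N8. So each carbon has the same set of neighbours.

Now the right side. C6 and O4 stand in one small molecule, and C6 has two neighbours there: O4 and its nitrogen, each joined by a double bond. C5 stands in the other molecule with three nitrogens: its imine nitrogen, its amino nitrogen, and N8. So N8 has moved from C6 to C5, and the bridge through O4 is gone.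

That gives me the list. C5-N8 forms. C5-O4 breaks. C6-N8 breaks. C6-O4 rises to a double bond.

Three questions stay open. Where along the stretch of bond change does the transition state lie? How high is it? Do the bonds change in one go, or one after the other?

I fix my terms and then walk the path. The level is B3LYP-D3(BJ)/def2-SVP in the gas phase and the energies are given in electronic energy, unless something else is named; a barrier is counted from the minimum at the reactant end of the path. The charges are IAO charges and the bond orders are of Wiberg's kind, in the IAO basis.

I go to the ring near the start of the stretch. Three distances matter to me: C5-N8, C5-O4 and C6-N8. At 1% of the stretch of the path in which the bonds change the electronic energy at B3LYP-D3(BJ)/def2-SVP in the gas phase is 11.8 kcal/mol above the minimum at the reactant end of the path, with C5-N8 at 2.39 Å (bond order 0.02), C5-O4 at 1.43 Å (0.89), C6-N8 at 1.40 Å (1.07).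

Next I look for the top of the path. Where does it stand? The transition state lies at 40% of the stretch of the path in which the bonds change. Judged by how far the bond changes have come, the transition state is central. That answers the matter of place, and I move on to height.

The climb comes out as a 44.8 kcal/mol barrier in electronic energy above the minimum at the reactant end of the path at B3LYP-D3(BJ)/def2-SVP in the gas phase. Beside it stands a 45.9 kcal/mol barrier in electronic energy above the minimum at the reactant end of the path at ωB97M-V/def2-TZVP//B3LYP-D3(BJ)/def2-SVP in the gas phase.

What does the ring look like at that top? At 40% of the stretch of the path in which the bonds change the electronic energy at B3LYP-D3(BJ)/def2-SVP in the gas phase is 44.8 kcal/mol above the minimum at the reactant end of the path, with C5-N8 at 1.85 Å (bond order 0.48), C5-O4 at 1.86 Å (0.39), C6-N8 at 1.48 Å (0.89). Of the two breaking bonds, which has come further there? At the transition state, C5-O4 is further along than C6-N8.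

Now the sequence. I want the shape of the whole path, then the bonds one pair at a time. The path runs in one stage. Along the path C5-N8 changes before C6-N8. Along the path C6-N8 lags behind C5-O4.

I also want a marker for each bond on the stretch. Here are the three: C5-N8 is half changed at 42% of the stretch of the path in which the bonds change, C5-O4 is half changed at 35% of that stretch, and C6-N8 is half changed at 70% of that stretch.

One more look. I go to the ring near the close of the stretch, with the same three distances in view. At 99% of the stretch of the path in which the bonds change the electronic energy at B3LYP-D3(BJ)/def2-SVP in the gas phase is 8.3 kcal/mol above the minimum at the reactant end of the path, with C5-N8 at 1.41 Å (bond order 1.05), C5-O4 at 2.63 Å (0.00), C6-N8 at 2.16 Å (0.17).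

At 99% of that stretch the path is not yet at its end: the energy there lies 14.4 kcal/mol above the minimum at the product end of the path. The calculation gives a -6.1 kcal/mol reaction energy in electronic energy between the minima at the two ends of the path at B3LYP-D3(BJ)/def2-SVP in the gas phase.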